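Note to self, start with what sits where in `COC(=O)[C:6]1=[C:7](OC(C)C)[N:2](C)[C:9](=[O:5])[C:10]1=[O:8]>>COC(=O)[C:6](/[C:7](OC(C)C)=[N:2]/C)=[C:10]=[O:8].[C-:9]#[O+:5]`: a methyl group on N2, carbonyl oxygens O5 on C9 and O8 on C10, an isopropoxy group on C7, a methyl ester group on C6.

The step drawn here, read from left to right, is a loss of carbon monoxide from a pyrrole-2,3-dione to an imidoylketene.

The left side is one molecule, a five-membered ring closed through N2, C7, C6, C10 and C9. C9 and C10 are neighbouring carbonyl carbons, and N2 has three carbon neighbours and no hydrogen. The right side is two molecules. One is an open chain, and the ketene end of it is C10, with two partners, C6 and O8, each held by a double bond. The other is carbon monoxide, C9 and O5 alone, with a formal negative charge on C9 and a formal positive charge on O5. Gone on the product side are N2-C9 and C9-C10, the two ring bonds at C9. No pair of atoms that stood apart on the left is bonded on the right. Now the bonds that stay but are drawn differently. In the chain, N2-C7 rises to a double bond, C10-C6 rises to a double bond, and C6-C7 drops to a single bond. In the small molecule, C9-O5 rises to a triple bond. N2 ends up with two neighbours, its methyl carbon and C7, and with no ring around it.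

The comparison is of electronic energies in the gas phase; the two levels differ in how the energy is computed, not in the structures: the geometries are those of B3LYP-D3(BJ)/def2-SVP; a reaction energy is the difference between the separate, relaxed molecules of the two sides.

The reaction energy of this step is 37.5 kcal/mol at B3LYP/def2-SVP, 41.4 kcal/mol at B3LYP-D3(BJ)/def2-SVP: a shift of +3.9 kcal/mol.

For this class (226 counted steps), the same change of level shifts the reaction energy by +3.9 kcal/mol in the median, by +3.4 kcal/mol to +4.2 kcal/mol in eight of ten; this step is among those counted and lies inside that span.

As to a further step of the class, its reaction energy at B3LYP/def2-SVP plus 3.9 kcal/mol stands for the one at B3LYP-D3(BJ)/def2-SVP, usually to within 0.5 kcal/mol, as far as that span reaches from the median; the margin tells how well the one level can stand in for the other in this class, not how accurate either is.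

On this step 37.5 kcal/mol plus 3.9 kcal/mol gives 41.4 kcal/mol, which is the value computed at B3LYP-D3(BJ)/def2-SVP to the tenth.

How often such an estimate holds was counted on some computed cases of the class; for further cases it may hold less often.

On the same geometries the more reliable ωB97M-V/def2-TZVP gives this step a reaction energy of +30.3 kcal/mol.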